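`CC[C:8](C(=O)OC)=[N+:2]=[N-:7].CO[C:1]#[CH:5]`

Five atoms make up the ring in which the bonds change: C8, N2 and N7 of the diazo ester and C1 and C5 of the alkyne, labelled in the reaction `CC[C:8](C(=O)OC)=[N+:2]=[N-:7].CO[C:1]#[CH:5]>>CC[C@:8]1(C(=O)OC)[N:2]=[N:7][CH:5]=[C:1]1OC`. In the diazo ester, C8 carries an ethyl group and a methyl ester group and stands at one end of the chain C8, N2, N7, with a positive formal charge on N2 and a negative formal charge on N7. The alkyne is methoxyethyne: C1 carries the methoxy group and C5 carries one hydrogen atom. Two bonds form: C8-C1 joins the carbon end of the diazo chain to the alkyne carbon with the methoxy group, and N7-C5 joins the terminal nitrogen to the alkyne carbon with the hydrogen atom. C8-N2 drops to a single bond, and the triple bond C1-C5 drops to a double bond. The product contains a new ring of five atoms. In it, C8 is a stereocentre with four single bonds, and N2 and N7 carry no formal charge.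

The numbers of 44 reactions of our own computing, each, as drawn, a 1,3-dipolar cycloaddition of a diazo compound to an alkyne, stand together on a card (a summary in numbers, counted over reactions of one class) of this reaction's class; these reactions all pair a diazo compound with a terminal alkyne; for each the path counted is the one that bonds the substituted carbon of the alkyne to the carbon end of the dipole. A barrier counts from the separated molecules; all energies are electronic, at ωB97M-V/def2-TZVP//B3LYP-D3(BJ)/def2-SVP in the gas phase. 15.3 kcal/mol is the card's median barrier, and 12.3 kcal/mol to 18.8 kcal/mol holds eight of ten of its barriers. The card checks itself: one member is left out and estimated by the median of the rest, and so each in turn; the mean miss is 2.6 kcal/mol, and for 55% of the members the estimate comes within two kcal/mol. Made without this reaction, the estimate is 15.0 kcal/mol. This reaction's own calculation finds a barrier of 16.2 kcal/mol. Of the card's barriers eight in ten fill a range, and this one lies inside it. The estimate stands 1.2 kcal/mol too low, which is smaller than the 2.6 kcal/mol that the card errs by on the mean. At the saddle point, for C8-C1 the card's middle eight tenths run from 2.24 Å to 2.34 Å, the card's estimate is 2.27 Å, the calculated length 2.21 Å; for N7-C5 the card's middle eight tenths run from 2.12 Å to 2.33 Å, the card's estimate is 2.30 Å, the calculated length 2.30 Å.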